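`C[C:2]#[N+:6][O-:7].CN(C)[C:3]#[N:4]`

Five atoms make up the ring in which the bonds change, C2, N6 and O7 from one molecule and C3 and N4 from the other, and the reaction as drawn is `C[C:2]#[N+:6][O-:7].CN(C)[C:3]#[N:4]>>CN(C)[c:3]1[o:7][n:6][c:2](C)[n:4]1`. One molecule is acetonitrile oxide: C2 carries a methyl group and is triple-bonded to N6, which has a formal positive charge, and N6 is singly bonded to O7, which has a formal negative charge. The other is dimethylcyanamide: C3 and N4 are the triple-bonded carbon and nitrogen of the cyano group, and a dimethylamino group stands directly on C3. Two bonds form when the pair meets: C2-N4 joins the methyl-bearing carbon to the cyano nitrogen, and O7-C3 joins the oxygen to the carbon that holds the dimethylamino group. No bond breaks in the drawing. C2-N6 and N4-C3, triple bonds in the reactants, are double bonds in the product, a new five-membered ring with O7 and N6 side by side and no formal charges.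

For this reaction's class there is a card (the numbers of one class's reactions, counted together), made from 33 reactions that we computed ourselves; as drawn, each is a 1,3-dipolar cycloaddition of a nitrile oxide to a nitrile; they all pair a nitrile oxide with a nitrile whose cyano group stands on a saturated carbon or an aromatic ring, a cyanoformate ester, a carbamoyl cyanide, a sulfonyl cyanide, or an N,N-disubstituted cyanamide; their size: 8 to 11 non-hydrogen atoms in all. At ωB97M-V/def2-TZVP//B3LYP-D3(BJ)/def2-SVP in the gas phase, all energies are electronic; a barrier counts from the separated molecules. The card's barriers: median 10.7 kcal/mol; eight in ten from 8.6 kcal/mol to 14.1 kcal/mol. The card checks itself: one member is left out and estimated by the median of the rest, and so each in turn; the mean miss is 1.8 kcal/mol, and 61% of the members are met within two kcal/mol. Left out in its turn, this reaction is given 10.7 kcal/mol. This reaction's own calculation finds a barrier of 12.1 kcal/mol. Of the card's barriers eight in ten fill a range, and this one lies inside it. The estimate missed by 1.4 kcal/mol, too low; that is smaller than the card's mean error of 1.8 kcal/mol. At the saddle point, C2-N4: between 1.97 Å and 2.09 Å in eight of ten of the card's reactions, 2.03 Å by the card's estimate, 1.96 Å in the calculation; O7-C3: between 2.19 Å and 2.51 Å in eight of ten of the card's reactions, 2.27 Å by the card's estimate, 2.40 Å in the calculation.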